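Bonds to make in `COC(=O)[N:6]=[N+:1]=[N-:9].CCO[C:2]1=[CH:4]CCC1>>CCO[C@:2]12CCC[C@H:4]1[N:9]=[N:1][N:6]2C(=O)OC`: N6-C2 and N9-C4. C2-C4 drops to a single bond, and N6-N1 drops to a single bond as well. The two ends of the nitrogen chain, N6 and N9, land on the two alkene carbons, C2 and C4, and N6 carries the ester group.

That reaction has the ethoxy group on C2 of `CCO[C:2]1=[CH:4]CCC1`. The partner reaction has the methoxymethyl group on C2 of `COC[C:2]1=[CH:4]CCC1`, and `COC(=O)N=[N+]=[N-]` stays as it is. The change sits directly on an atom that gains a bond. In the ethoxy group the oxygen is bonded straight to C2; in the methoxymethyl group a methylene stands between C2 and the oxygen.

What does swapping this one group do to the barrier? Which new bond does it touch at the transition state, the one on the carbon carrying it or the one at the other carbon? What happens to the charge on C2?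

Convention for the energies: unless something else is named, barriers are counted from the separated molecules and given in electronic energy, in the gas phase, at ωB97M-V/def2-TZVP//B3LYP-D3(BJ)/def2-SVP. For this pair, from the methoxymethyl member to the ethoxy member the barrier in electronic energy above the separated molecules at ωB97M-V/def2-TZVP//B3LYP-D3(BJ)/def2-SVP in the gas phase goes down by 2.7 kcal/mol, from 17.9 kcal/mol to 15.2 kcal/mol.

Now the transition states, where the reacting atoms form a ring of five in each member. A note to self: by bond order is meant the Wiberg bond order in the IAO basis, by charge the IAO charge, at B3LYP-D3(BJ)/def2-SVP. The group sits on C2, and the bond to check next is N6-C2. In the calculation, N6-C2 at the transition state of the methoxymethyl member, 2.24 Å, is shorter than that bond at the transition state of the ethoxy member, 2.44 Å. Over at the other carbon, N9-C4 at the transition state of the ethoxy member, 2.07 Å, is shorter than that bond at the transition state of the methoxymethyl member, 2.17 Å.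

How do the two new bonds compare within each member? In the optimised geometries, N6-C2 at the transition state of the ethoxy member, 2.44 Å, is longer than N9-C4, 2.07 Å, and at the transition state of the ethoxy member, N6-C2 is less advanced than N9-C4. The other pair of distances: N9-C4 at the transition state of the methoxymethyl member, 2.17 Å, is shorter than N6-C2, 2.24 Å.

What about the charges on the reacting atoms? Start at the carbon carrying the group: the charge on C2 at the transition state of the methoxymethyl member, 0.06 e, is more negative than that at the transition state of the ethoxy member, 0.27 e. At the nitrogen bonding to that carbon, the charge on N6 at the transition state of the methoxymethyl member, -0.24 e, is more positive than that at the transition state of the ethoxy member, -0.31 e. At the other end of the nitrogen chain, the charge on N9 at the transition state of the methoxymethyl member, -0.12 e, and that at the transition state of the ethoxy member, -0.12 e, are about the same.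

Where on the path do these saddle points stand? The transition state is early in both members.

Where does the step end? The drawn products are `CCO[C@]12CCC[C@H]1N=NN2C(=O)OC` and `COC[C@@]12CCC[C@@H]1N=NN2C(=O)OC`. Comparing the two ends of the step, the reaction energy in electronic energy between the separate, relaxed molecules of the two sides at ωB97M-V/def2-TZVP//B3LYP-D3(BJ)/def2-SVP in the gas phase for the ethoxy member, -33.7 kcal/mol, is higher than that for the methoxymethyl member, -37.4 kcal/mol.

Second look at the two barriers: in the calculation, the barrier in electronic energy above the separated molecules at B3LYP-D3(BJ)/def2-SVP in the gas phase for the ethoxy member, 7.0 kcal/mol, is lower than that for the methoxymethyl member, 10.0 kcal/mol.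

Does the barrier go along with one of the bond lengths at the transition state?

In this pair the lower barrier in electronic energy above the separated molecules at ωB97M-V/def2-TZVP//B3LYP-D3(BJ)/def2-SVP in the gas phase goes with the shorter N9-C4 distance at the transition state.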